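`[H]/N=[C:5]([O:4]O)/[CH:7]=[CH:6]\C`

Two bonds carry this step: C6-O4 forms and C5-O4 breaks. In the reactant `[H]/N=[C:5]([O:4]O)/[CH:7]=[CH:6]\C` the hydroperoxy group is attached through O4 to the imine carbon C5, which is joined to C7, and C7 in turn is joined by a double bond to C6, the carbon that bears the methyl group. In the product `C[CH:6]([O:4]O)[CH:7]=[C:5]=N` the same oxygen stands on C6. The hydroperoxy group thus moves from one end of the chain of three carbon atoms to the other end. Along the way C7-C6 drops to a single bond, and C5-C7 rises to a double bond, so that C5 ends with a double bond on each side, one to nitrogen and one to C7. At the saddle point the reacting atoms O4, C5, C7 and C6 form a ring of four atoms. The whole reaction reads `[H]/N=[C:5]([O:4]O)/[CH:7]=[CH:6]\C>>C[CH:6]([O:4]O)[CH:7]=[C:5]=N`.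

The saddle point and the minima on both sides of it were optimised at B3LYP-D3(BJ)/def2-SVP; each of the other levels is a single point on those geometries. How high is the barrier for this migration of oxygen? How does the number move when the level changes while the geometries stay as they are? What does the step cost between its two minima?

On conventions, energies are given in electronic energy at B3LYP-D3(BJ)/def2-SVP in the gas phase, unless something else is named, and a barrier is counted from the minimum at the reactant end of the path. For the climb to the saddle point, on the geometries optimised at B3LYP-D3(BJ)/def2-SVP, the saddle point's and those of the minima on both sides, the barrier in electronic energy above the minimum at the reactant end of the path in the gas phase comes to 58.3 kcal/mol at B3LYP-D3(BJ)/def2-SVP, 59.1 kcal/mol at B3LYP/def2-SVP and 60.8 kcal/mol at ωB97M-V/def2-TZVP.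

The energy between the two ends of the path comes next. At the geometry's own level the calculation finds a reaction energy in electronic energy between the minima at the two ends of the path at B3LYP-D3(BJ)/def2-SVP in the gas phase that comes to 17.0 kcal/mol. The next level in the series yields a reaction energy in electronic energy between the minima at the two ends of the path at B3LYP/def2-SVP//B3LYP-D3(BJ)/def2-SVP in the gas phase that comes to 17.0 kcal/mol. The third level has a reaction energy in electronic energy between the minima at the two ends of the path at ωB97M-V/def2-TZVP//B3LYP-D3(BJ)/def2-SVP in the gas phase that comes to 14.6 kcal/mol.

The shifts of the barrier are taken in the same order of levels. For the second level, set against B3LYP-D3(BJ)/def2-SVP, B3LYP/def2-SVP//B3LYP-D3(BJ)/def2-SVP moves the barrier, counted from the minimum at the reactant end of the path, by 0.7 kcal/mol, which counts as about the same, both in electronic energy in the gas phase. For the third level, set against B3LYP-D3(BJ)/def2-SVP, ωB97M-V/def2-TZVP//B3LYP-D3(BJ)/def2-SVP raises the barrier, counted from the minimum at the reactant end of the path, by 2.5 kcal/mol, both in electronic energy in the gas phase.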